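`Fc1ccccc1[C:3]#[N+:1][S-:8].c1cc([C:6]#[CH:5])co1>>Fc1ccccc1-[c:3]1[n:1][s:8][c:6](-c2ccoc2)[cH:5]1`

`Fc1ccccc1[C:3]#[N+:1][S-:8].COC[C:6]#[CH:5]>>COC[c:6]1[s:8][n:1][c:3](-c2ccccc2F)[cH:5]1`

Taken from left to right as drawn, the one reaction is a 1,3-dipolar cycloaddition of a nitrile sulfide to an alkyne and so is the other.

Both the 3-furyl member and the methoxymethyl member take the same nitrile sulfide as one partner on the left-hand side: a chain of C3, N1 and S8, with the triple bond C3-N1, a formal positive charge on N1, a formal negative charge on S8 and an ortho-fluorophenyl group on C3. The other partner on the left-hand side of each member is an alkyne with the triple bond C5-C6, in which C5 carries a hydrogen and C6 carries the group that differs. The right-hand side of each member is one molecule built around a five-membered ring with one sulfur, one nitrogen and three carbons. Around that ring the labelled atoms run S8, N1, C3, C5, C6 and back to S8. Two bonds form in both members, C3-C5 and S8-C6, and these close the ring. The triple bonds C3-N1 and C5-C6 are gone: on the right-hand side each of these atom pairs is joined by a ring bond. The one changed group stands on C6: a 3-furyl group in the 3-furyl member, a methoxymethyl group in the methoxymethyl member. On the left-hand side it is bonded directly to the alkyne carbon C6, an atom whose bonds change; on the right-hand side it is bonded directly to the same atom, now a ring carbon joined to S8 and C5. In the 3-furyl member a carbon of the furan ring is attached to C6, and the ring oxygen lies three bonds from C6; in the methoxymethyl member a methylene carbon is attached to C6, and the ether oxygen lies two bonds from C6.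

The same structures, those optimised in the gas phase, are used in both media; either member's reaction energy is a difference between the separate, relaxed molecules of the two sides: right-hand side less left-hand side; a difference of 1.0 kcal/mol or less is too close to call; above that, the lower reaction energy is the more negative or less positive one; the four reaction energies are electronic energies, computed at B3LYP-D3(BJ)/def2-SVP.

The 3-furyl member's reaction energy in the gas phase amounts to -81.5 kcal/mol, the methoxymethyl member's to -83.3 kcal/mol; the two differ by 1.8 kcal/mol, with the methoxymethyl member the lower.

Taken in a conductor-like polarizable continuum model of acetonitrile, the reaction energy is -77.8 kcal/mol in the 3-furyl member's case and -79.1 kcal/mol in the methoxymethyl member's, so that the methoxymethyl member lies 1.3 kcal/mol lower.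

The methoxymethyl member's reaction energy less the 3-furyl member's equals the energy of an exchange on paper, in which the methoxymethyl member's reaction runs forwards and the 3-furyl member's backwards.

On going from the gas phase to the conductor-like model of acetonitrile the reaction energy of the 3-furyl member shifts by +3.7 kcal/mol, the one of the methoxymethyl member by +4.2 kcal/mol; the difference reads -1.8 kcal/mol in the gas phase and -1.3 kcal/mol in the conductor-like model of acetonitrile and so changes by 0.5 kcal/mol.

Within the class (363 counted pairs from 281 reactions), 0.4 kcal/mol is the median size of a difference's change, 3.5 kcal/mol that of a reaction energy's shift; in eight pairs out of ten the change is 1.0 kcal/mol or less; a lower member can be named in the gas phase in 186 pairs: in the conductor-like model of acetonitrile the same member is lower in 168, the other in 6, and the call is too close in 12; this pair was itself counted.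

For one more pair from the class, the difference in the conductor-like model of acetonitrile can be put equal to the one in the gas phase, a rule that is off by 1.0 kcal/mol or less eight times out of ten; in 168 of the 186 ranked pairs the lower member stays the same; single reaction energies are shifted at least twice as much, 3.5 kcal/mol against 0.4 kcal/mol in the median; what is measured is the change of medium, not the error of the continuum model.

Carried over unchanged, this pair's difference would be off by 0.5 kcal/mol, within the 1.0 kcal/mol allowed; the methoxymethyl member stays the lower member, in the gas phase and in the conductor-like model of acetonitrile.

How often such an estimate holds was counted on some computed cases of the class; for further cases it may hold less often.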